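In `c1(=O)[nH]c(n(C[C@]2(CO)[C@@H](CO)C2)cc1C[C:6]#[CH:5])=O.c1(F)ccc(C[N:8]=[N+:9]=[N-:1])cc1>>[C@@]1(Cn2c([nH]c(=O)c(C[c:6]3[cH:5][n:1][n:9][n:8]3Cc3ccc(F)cc3)c2)=O)(CO)[C@@H](CO)C1`, the alkyne carbon C6 of the substrate bears a methylene link to the uracil ring, and its neighbour C5 is the terminal carbon with a hydrogen. On the fluorobenzyl azide, N8 bears the benzyl methylene with its fluorinated ring, N9 is the central nitrogen and N1 the terminal one. The drawing shows a cycloaddition of an azide to a terminal alkyne that gives the 1,5-triazole. The new bonds are C5-N1 and C6-N8, and they close a triazole ring that holds C5, C6, N8, N9 and N1.

The forecaster saw the structures, the changing bonds, the method and what was asked, but no number. The forecaster reasoned that the methylene link would insulate the alkyne from the uracil ring. It judged that the benzyl group would act much like a simple alkyl group and that the remote fluorine would matter very little. The forecaster expected a barrier close to that of a simple alkyl azide adding to a simple alkyne, and it thought that bending both partners would be the main cost. It expected two things to push that barrier slightly upward: some contact between the partners should be lost at the saddle point, and the orientation of the addition should bring the two substituted atoms together. It reasoned that this closeness would keep C6-N8 the longer forming bond, and that the terminal pair C5-N1 should approach more closely. OrbMol v2 (a neural network potential) gave the coordinates and energies. The potential mimics ωB97M-V with def2-TZVPD. Energies and geometries both include a correction from a small network taught on like steps at the potential's target DFT level.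

The transition state comes next, beginning with the two forming bonds. C5-N1 in the transition state, 2.11 Å, is shorter than C6-N8, 2.16 Å. The blind guess of 2.10 Å for C5-N1 at the saddle turned out 0.01 Å too short. Turning to the bond between the substituted atoms, the guess of 2.21 Å for C6-N8 proved 0.05 Å too long. The charges and the Wiberg bond orders are from GFN2-xTB. The forming bonds appear in the calculation as C5-N1 with a bond order of 0.29 in the transition structure and C6-N8 with a bond order of 0.24. Inside the partners, the computed structure carries C5-C6 with a bond order of 2.58, N8-N9 with a bond order of 1.50 and N9-N1 with a bond order of 2.03. On the flow of charge between the partners, the substrate has given up electron density at the transition state, and the fluorobenzyl azide has taken up electron density at the saddle point.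

How high is the step? Values are gas-phase electronic energy, counted from the complex of the two partners. The calculation arrives at a barrier that comes to 24.7 kcal/mol. The blind forecast of 24.0 kcal/mol for the barrier turned out 0.7 kcal/mol too low. On the product side comes an energy of reaction of -71.0 kcal/mol, from the first minimum to the last. Only one starting conformer and arrangement of the partners was followed. A hydrogen bond that is not drawn joins a hydroxyl hydrogen to N9 at the end.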